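As drawn in `C[N:2]=[N+:1]=[N-:9].Fc1ccccc1C[C:5]#[CH:3]>>C[n:2]1[n:1][n:9][cH:3][c:5]1Cc1ccccc1F`, N2 at one end of the three-nitrogen chain carries a methyl group, while N9 at the other end carries no substituent. On the triple bond, C3 bears a hydrogen and C5 bears a methylene group joined to a benzene ring, with the fluorine on the ring carbon next to the one holding that methylene. As drawn, from left to right, this step is a 1,3-dipolar cycloaddition of an azide to an alkyne. Partner A is `C[N:2]=[N+:1]=[N-:9]`, which bears N1, N2 and N9, and partner B is `[CH:3]#[C:5]Cc1ccccc1F`, which bears C3 and C5. The bonds that form are N2-C5 and N9-C3. The product ring has five atoms, and its methyl group and fluorinated benzyl group stand on adjacent ring atoms. By bond order is meant the Wiberg bond order in the IAO basis, by charge the IAO charge, at B3LYP-D3(BJ)/def2-SVP.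

From the structures the forecaster judged that neither partner was strongly activated. It reasoned that the fluorine stood too remote to matter electronically. The forecaster thought that the adjacent placing of the two groups would put the barrier a little above that of the opposite orientation. The forecaster concluded that the climb should be that of an unactivated pair. The two forming bonds were expected to differ. The forecaster reasoned that N9 carried most of the frontier orbital amplitude and stood free of substituents. It argued that C3 was the more accessible end of the triple bond. N9-C3 should then be the shorter bond and stand further along in bond order. The forecaster judged that N2-C5 would stay longer because it set a methyl group against a methylene group and involved the less reactive nitrogen.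

The optimised saddle point has N2-C5 at 2.23 Å and N9-C3 at 2.12 Å at the transition state. The forecast of 2.31 Å for N2-C5 proved 0.08 Å too long, which counts as a hit. At the unsubstituted nitrogen, the forecast of 2.14 Å for N9-C3 proved 0.02 Å too long, which counts as a hit. For comparison, the finished ring has an N2-C5 distance of 1.36 Å at the product end of the path and an N9-C3 distance of 1.36 Å.

How far has each new bond come at the saddle point? N2-C5 stands at 20% of its change in bond order at the transition state, and N9-C3 stands at 24% of its change in bond order. The two forming bonds have made 22% of their change in bond order on average. The calculation also yields a synchronicity of 0.92 at the transition state. On the relative progress of the pair, the blind forecast that N9-C3 would be further along than N2-C5 at the transition state does not hold: N9-C3 and N2-C5 are about equally far along at the transition state. The bonds that the partners bring to the reaction show a bond order of 1.47 for N2-N1 at the transition state, a bond order of 2.08 for N1-N9 and a bond order of 2.53 for C5-C3. The transition state is early, and the path runs in one stage.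

Which pairing of frontier orbitals has the narrower gap? The gap from the HOMO of partner B to the LUMO of partner A at B3LYP-D3(BJ)/def2-SVP, 6.0 eV, is smaller than the gap from the HOMO of partner A to the LUMO of partner B at B3LYP-D3(BJ)/def2-SVP, 6.5 eV.

How high is the climb? For the energies, here the level is B3LYP-D3(BJ)/def2-TZVP//B3LYP-D3(BJ)/def2-SVP in the gas phase, energies are told in electronic energy and a barrier is measured from the complex of the two partners, save where something else is named. The calculation arrives at a barrier of 21.9 kcal/mol above the complex of the two partners, in electronic energy at B3LYP-D3(BJ)/def2-TZVP//B3LYP-D3(BJ)/def2-SVP in the gas phase. The blind forecast of 27.0 kcal/mol for the barrier in electronic energy above the complex of the two partners at B3LYP-D3(BJ)/def2-TZVP//B3LYP-D3(BJ)/def2-SVP in the gas phase proved 5.1 kcal/mol too high. A second functional on the same geometries yields a barrier of 26.7 kcal/mol above the complex of the two partners, in electronic energy at M06-2X/def2-TZVP//B3LYP-D3(BJ)/def2-SVP in the gas phase. Going from the gas phase to the SMD (solvation model based on density) continuum model of acetonitrile at B3LYP-D3(BJ)/def2-SVP, in electronic energy, moves the barrier, counted from the complex of the two partners, by 0.5 kcal/mol: the two values count as about the same. The step closes with a reaction energy that comes to -62.8 kcal/mol between the minima at the two ends of the path, in electronic energy at B3LYP-D3(BJ)/def2-TZVP//B3LYP-D3(BJ)/def2-SVP in the gas phase.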